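The first reactant, `C/[N+:5]([CH2-:10])=[CH:8]/[C:2](C)=O`, has its reacting atoms on either side of a nitrogen. N5 bears a methyl group and a formal positive charge. C8 is joined to N5 by a double bond and bears an acetyl group, attached through C2, and one hydrogen. C10 is a bare methylene end on N5 with a formal negative charge. The second reactant, `c1cc([C:4]#[CH:7])ccn1`, is a terminal alkyne. C4 bears a pyridine ring, attached at the ring carbon opposite the ring nitrogen, and C7 bears one hydrogen.

C8 and C10 differ in what they carry, as do C4 and C7. Two pairings of the ends are therefore possible. The substituted carbon at substituted carbon path is drawn as `C/[N+:5]([CH2-:10])=[CH:8]/[C:2](C)=O.c1cc([C:4]#[CH:7])ccn1>>C[N:5]1[CH2:10][CH:7]=[C:4](c2ccncc2)[C@@H:8]1[C:2](C)=O`. Its name says that C8, the carbon with the acetyl group, bonds to C4, the carbon with the pyridine ring. On this path C8-C4 forms and C10-C7 forms. The substituted carbon at unsubstituted carbon path is drawn as `C/[N+:5]([CH2-:10])=[CH:8]/[C:2](C)=[O:9].c1cc([C:4]#[CH:7])ccn1>>C[N:5]1[CH2:10][C:4](c2ccncc2)=[CH:7][C@H:8]1[C:2](C)=[O:9]`. On this path C8-C7 forms and C10-C4 forms. The two products are `CC(=O)[C@H]1C(c2ccncc2)=CCN1C` and `CC(=O)[C@@H]1C=C(c2ccncc2)CN1C`, in that order. Each of them holds a five-membered ring with one nitrogen. In the first product the ring carbons that carry the acetyl group and the pyridine ring are neighbours. In the second product a ring carbon with one hydrogen stands between them.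

The forecaster reasoned that the acetyl group would pull negative charge away from C8 toward its oxygen. It reasoned that C10 would then be the end with the larger coefficient in the occupied frontier orbital. The forecaster thought that the pyridine ring would make the alkyne the electron-poor partner. It judged that the empty orbital of the alkyne would have its larger lobe on C7. The forecaster reasoned that C10 would then pair with C7, the two ends with the large coefficients. The forecaster argued that the rival pairing of C10 with C4 would be an orbital mismatch. The forecaster expected that the substituted carbon at substituted carbon path would have the lower barrier.

Here the level is ωB97M-V/def2-TZVP//B3LYP-D3(BJ)/def2-SVP in the gas phase, energies are told in electronic energy and a barrier is measured from the separated molecules, save where something else is named. The blind forecast that the substituted carbon at substituted carbon path would have the lower barrier does not hold: the barrier in electronic energy above the separated molecules at ωB97M-V/def2-TZVP//B3LYP-D3(BJ)/def2-SVP in the gas phase on the substituted carbon at unsubstituted carbon path, 4.6 kcal/mol, and that on the substituted carbon at substituted carbon path, 3.6 kcal/mol, are about the same.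

The next question concerns the geometry of the two saddle points. Both transition states have the s-cis shape at the non-reacting carbonyl group on C8. The optimised structure on the first path has C8-C4 at 2.80 Å and C10-C7 at 2.20 Å at the transition state of the substituted carbon at substituted carbon path. The optimised structure on the second path has C8-C7 at 2.31 Å and C10-C4 at 2.41 Å at the transition state of the substituted carbon at unsubstituted carbon path.

With these geometries in view, the two barriers can be set beside each other once again. The barrier in electronic energy above the separated molecules at ωB97M-V/def2-TZVP//B3LYP-D3(BJ)/def2-SVP in the gas phase of the substituted carbon at substituted carbon path and that of the substituted carbon at unsubstituted carbon path lie 1.0 kcal/mol apart, which counts as about the same. The substituted carbon at substituted carbon path and the substituted carbon at unsubstituted carbon path lie too close to name a winner.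

What, then, sets the two saddle points apart? The first thing to ask is how far the forming bonds have come. Bond orders are Wiberg bond orders in the IAO basis, at B3LYP-D3(BJ)/def2-SVP. In the calculation, the transition state is early in both paths. Taken as a mean over each pair, the mean share of their change in bond order that the two forming bonds have made at the transition state of the substituted carbon at unsubstituted carbon path, 25%, and that at the transition state of the substituted carbon at substituted carbon path, 21%, are about the same. A mean can hide an uneven pair, and the next question is how evenly each pair shares the change. The synchronicity at the transition state of the substituted carbon at unsubstituted carbon path, 0.90, is larger than that at the transition state of the substituted carbon at substituted carbon path, 0.57. For the pair C8-C4 and C10-C7, C10-C7 is further along than C8-C4 at the transition state of the substituted carbon at substituted carbon path.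

The two ends of each reaction can be compared as well: the reaction energy in electronic energy between the separate, relaxed molecules of the two sides at ωB97M-V/def2-TZVP//B3LYP-D3(BJ)/def2-SVP in the gas phase on the substituted carbon at unsubstituted carbon path, -72.2 kcal/mol, and that on the substituted carbon at substituted carbon path, -72.5 kcal/mol, are about the same. One comparison remains, with the energies of the method that supplied the geometries. There, the barrier in electronic energy above the separated molecules at B3LYP-D3(BJ)/def2-SVP in the gas phase on the substituted carbon at unsubstituted carbon path, 1.3 kcal/mol, is higher than that on the substituted carbon at substituted carbon path, -1.8 kcal/mol.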